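Which groups sit on the reacting atoms of `O=C1CC[N+:2](=[CH2:4])[N-:3]1.C1COC(C[C:9]#[CH:6])O1>>O=C1CC[N:2]2[CH2:4][C:9](CC3OCCO3)=[CH:6][N:3]12`? On the left, C4 is a bare methylene end doubly bonded to the positive nitrogen N2, and N2 is joined to the negative nitrogen N3. N3 stands next to a carbonyl carbon. In the second reactant, C6 is the terminal alkyne carbon with its one hydrogen, while C9 carries a methylene group that leads to a dioxolane ring.

Which bonds change? C4-C9 forms and N3-C6 forms. C4-N2 drops to a single bond, and C9-C6 ends up as the double bond of the new ring. The product is a bicycle of two five-membered rings. As drawn, from left to right, this step is a 1,3-dipolar cycloaddition of an azomethine imine to an alkyne.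

How high should the climb be? The forecaster reasoned that the alkyl group on C9 would offer no conjugation. The forecaster judged the alkyne a plain partner without strong activation. The forecaster argued that the negative charge on N3 would spread into the neighbouring carbonyl. That should leave the dipole stabilised and less reactive, and it should push the barrier up.

What should the step release? The forecaster reasoned that two new sigma bonds would be paid for with one alkyne pi bond and the charge separation of the dipole. The forecaster expected the new ring double bond to gain conjugation with the lone pair on N3. Lost amide-type stabilisation of the dipole should offset part of that gain.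

Now for the energies: here the level is ωB97M-V/def2-TZVP//B3LYP-D3(BJ)/def2-SVP in the gas phase, energies are told in electronic energy and a barrier is measured from the separated molecules, save where something else is named. The calculation gives a barrier of 8.9 kcal/mol in electronic energy above the separated molecules at ωB97M-V/def2-TZVP//B3LYP-D3(BJ)/def2-SVP in the gas phase. The blind forecast of 17.0 kcal/mol for the barrier in electronic energy above the separated molecules at ωB97M-V/def2-TZVP//B3LYP-D3(BJ)/def2-SVP in the gas phase turned out 8.1 kcal/mol too high.

Where does the count start? The separated molecules are one zero, and the complex of the two partners is another. The second zero yields a barrier of 17.1 kcal/mol in electronic energy above the complex of the two partners at ωB97M-V/def2-TZVP//B3LYP-D3(BJ)/def2-SVP in the gas phase.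

How far apart do the two zeros lie on the geometry's own footing? Counted from the complex of the two partners the barrier in electronic energy at B3LYP-D3(BJ)/def2-SVP in the gas phase is 10.5 kcal/mol higher than counted from the separated molecules. Keep basis-set superposition in mind: with a double-zeta basis, partners that sit close use each other's basis functions, so the complex and the saddle point both come out a few kcal/mol too low relative to the separated molecules.

What do other methods make of the same saddle point? On the geometries optimised at B3LYP-D3(BJ)/def2-SVP, the saddle point's and those of the minima on both sides, the barrier in electronic energy above the separated molecules in the gas phase comes to 4.0 kcal/mol at B3LYP-D3(BJ)/def2-SVP, 7.9 kcal/mol at M06-2X/6-311+G(d,p), 2.6 kcal/mol at PBE0-D3(BJ)/def2-SVP, 11.3 kcal/mol at ωB97X-D/def2-TZVP and 8.9 kcal/mol at ωB97M-V/def2-TZVP. Each shift below starts from the method that supplied the geometries. Going from B3LYP-D3(BJ)/def2-SVP to ωB97X-D/def2-TZVP//B3LYP-D3(BJ)/def2-SVP, in electronic energy in the gas phase, raises the barrier, counted from the separated molecules, by 7.3 kcal/mol. Going from B3LYP-D3(BJ)/def2-SVP to M06-2X/6-311+G(d,p)//B3LYP-D3(BJ)/def2-SVP, in electronic energy in the gas phase, raises the barrier, counted from the separated molecules, by 3.9 kcal/mol. Going from B3LYP-D3(BJ)/def2-SVP to PBE0-D3(BJ)/def2-SVP//B3LYP-D3(BJ)/def2-SVP, in electronic energy in the gas phase, lowers the barrier, counted from the separated molecules, by 1.4 kcal/mol.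

How does a surrounding medium enter? Two continuum models stand for each of two solvents. At B3LYP-D3(BJ)/def2-SVP, in electronic energy, a conductor-like polarizable continuum model of acetonitrile in place of the gas phase raises the barrier, counted from the separated molecules, by 6.8 kcal/mol, and at B3LYP-D3(BJ)/def2-SVP, in electronic energy, the SMD (solvation model based on density) continuum model of acetonitrile in place of the gas phase raises the barrier, counted from the separated molecules, by 6.3 kcal/mol. At B3LYP-D3(BJ)/def2-SVP, in electronic energy, a conductor-like polarizable continuum model of toluene in place of the gas phase raises the barrier, counted from the separated molecules, by 3.6 kcal/mol, and at B3LYP-D3(BJ)/def2-SVP, in electronic energy, the SMD (solvation model based on density) continuum model of toluene in place of the gas phase raises the barrier, counted from the separated molecules, by 2.9 kcal/mol.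

Where does the step lead? The path ends with a reaction energy of -51.3 kcal/mol in electronic energy between the minima at the two ends of the path at ωB97M-V/def2-TZVP//B3LYP-D3(BJ)/def2-SVP in the gas phase. The geometries themselves carry a reaction energy of -51.6 kcal/mol in electronic energy between the minima at the two ends of the path at B3LYP-D3(BJ)/def2-SVP in the gas phase. The calculation finds a reaction energy of -59.9 kcal/mol in electronic energy between the separate, relaxed molecules of the two sides at ωB97M-V/def2-TZVP//B3LYP-D3(BJ)/def2-SVP in the gas phase. The blind forecast of -52.0 kcal/mol for the reaction energy in electronic energy between the separate, relaxed molecules of the two sides at ωB97M-V/def2-TZVP//B3LYP-D3(BJ)/def2-SVP in the gas phase turned out 7.9 kcal/mol too high.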